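Given `c1cc2c([C@@H](C[C@H]2OC(=O)C)N(C[C:9]#[CH:3])CC#C)cc1.c1(ccc(C[N:6]=[N+:8]=[N-:1])cc1)F>>[C@H]1(C[C@@H](N(C[c:9]2[cH:3][n:1][n:8][n:6]2Cc2ccc(cc2)F)CC#C)c2ccccc21)OC(=O)C`, the forecaster thought that neither partner was activated. As drawn, the step is a cycloaddition of an azide to a terminal alkyne that gives the 1,5-triazole.

In the substrate one nitrogen carries two propargyl arms and the ring system with the ester group. Only one arm reacts as drawn: its terminal carbon is C3, and its inner carbon, joined to a methylene, is C9. The other arm keeps its triple bond in the product. In the fluorobenzyl azide the three nitrogens run N6, N8, N1, with N6 bearing the benzyl group. The new bonds are C3-N1 and C9-N6.

The forecaster reasoned that the methylene and the amine nitrogen did little to help the alkyne. The forecaster judged the azide a simple alkyl type. The forecaster thought the fluorine too remote to matter. The forecaster concluded that the cost would lie mainly in distorting both partners. The azide would have to bend, and the alkyne would have to lose its linearity. The forecaster assumed that this orientation would bring the benzyl group and the propargylic methylene close together, and that this would add a small penalty. From these costs the forecaster inferred a value for the barrier. For the geometry, the forecaster reasoned that C9 and N6 both carried substituents, so C9-N6 should remain the longer of the two new bonds. C3-N1 joining the terminal carbon to the terminal nitrogen should be the shorter one.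

Now the calculation. The origin of energies and structures is a neural network potential named OrbMol v2. The potential approximates ωB97M-V/def2-TZVPD. Energies and geometries both include a correction from a small network trained on like steps at the potential's target DFT level. Energies are gas-phase electronic energy, measured from the complex of the two partners.

The whole step carries a reaction energy of -72.0 kcal/mol from start to end of the path. What a chemist wants to know next is the height of the hill, and the calculation yields a 22.9 kcal/mol barrier. The blind guess of 23.0 kcal/mol for the barrier ended up 0.1 kcal/mol too high. The barrier counts from a single arrangement and conformer of the partners, and a lower one is not ruled out.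

The structures come next. The triazole ring of the product carries C3-N1 at 1.36 Å at the path's product end and C9-N6 measuring 1.35 Å at the product end of the path. Bond orders (Wiberg) and charges were computed with GFN2-xTB. The two new contacts show C3-N1 with a bond order of 0.27 at the saddle and C9-N6 with a bond order of 0.23. The alkyne link shows C3-C9 with a bond order of 2.59, and the two azide links show N6-N8 with a bond order of 1.49 and N8-N1 with a bond order of 2.04.

Now the distances across the forming ring. One new contact has C3-N1 of length 2.14 Å at the transition state. The guess of 2.11 Å for C3-N1 proved 0.03 Å too short. The other has C9-N6 measuring 2.15 Å at the saddle. The guess of 2.26 Å for C9-N6 proved 0.11 Å too long.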